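The forecaster thought first of what the closure would cost the flat five-membered ring. It reasoned that the cyclic delocalization of the ring would be given up in exchange for two small fused rings. The forecaster concluded that the step should be strongly uphill and that the barrier should stand above the reaction energy.

What do the structures themselves show? The reactant `CN(C)[c:6]1o[cH:5][c:9](C)[n:3]1` is a ring of five atoms in which C6 and C5 are both joined to the ring oxygen. C6 carries the dimethylamino group and is joined to N3; C5 carries a hydrogen and is joined to C9, which bears a methyl group. In the product `CN(C)[C:6]12O[CH:5]1[C:9](C)=[N:3]2` the bond C6-C5 forms. The oxygen, C6 and C5 then make a ring of three atoms, and C6, C5, C9 and N3 make a ring of four. As drawn, C9-C5 drops to a single bond, C9-N3 rises to a double bond, and C6-N3 drops to a single bond. No second molecule takes part.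

How high did the forecaster set the barrier? The forecaster argued that the dimethylamino group would push electron density into the ring and would soften the cost of the closure. It reasoned that C6 in the product, bonded to both nitrogen and oxygen, should tolerate such a group. The forecaster judged that the methyl group on C9 would play no part.

Where did the forecaster put the saddle point? The forecaster reasoned that a strongly uphill step should have a transition state like the product, so it expected a late one. It pictured C6-C5 as already contracted toward its final length.

How does the geometry of the saddle point look? The calculation gives a C6-C5 distance of 1.72 Å at the transition state, and the closed bond shows a C6-C5 distance of 1.48 Å at the product end of the path. The path runs in one stage.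

How far have the bonds changed there? A word on the measures: the charges are IAO charges and the bond orders are of Wiberg's kind, in the IAO basis, at B3LYP-D3(BJ)/def2-SVP. The calculation finds C6-C5 with a bond order of 0.48 at the transition state, and C6-C5 has covered 50% of the way to its product bond order. Around the four-membered ring it finds C9-C5 with a bond order of 1.13, C9-N3 with a bond order of 1.60 and C6-N3 with a bond order of 0.97.

How is the charge spread over the two closing carbons? The calculation puts -0.07 e on C5 at the reactant end of the path and 0.39 e on C6. At the saddle point it puts -0.24 e on C5 at the transition state and 0.50 e on C6.

How high is the climb? On the convention: barriers are counted from the minimum at the reactant end of the path; unless something else is named they are given in electronic energy, in the gas phase, at M06-2X/def2-TZVP//B3LYP-D3(BJ)/def2-SVP. The calculation gives an 80.4 kcal/mol barrier in electronic energy above the minimum at the reactant end of the path at M06-2X/def2-TZVP//B3LYP-D3(BJ)/def2-SVP in the gas phase. For the whole step it gives a reaction energy of 70.6 kcal/mol in electronic energy between the minima at the two ends of the path at M06-2X/def2-TZVP//B3LYP-D3(BJ)/def2-SVP in the gas phase.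

On the barrier: the blind forecast of 55.0 kcal/mol for the barrier in electronic energy above the minimum at the reactant end of the path at M06-2X/def2-TZVP//B3LYP-D3(BJ)/def2-SVP in the gas phase came out 25.4 kcal/mol too low.

On the forming bond: the blind forecast of 1.90 Å for C6-C5 at the transition state came out 0.18 Å too long.

On the place of the saddle point along the path: the blind forecast that the transition state would be late does not hold: the saddle point is central.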